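`O=c1o[cH:5][cH:8][cH:2][cH:4]1.c1cc([CH:1]=[CH2:9])cs1>>O=C1O[C@@H:5]2[CH:8]=[CH:2][C@H:4]1[C@@H:1](c1ccsc1)[CH2:9]2`

`O=c1o[cH:5][cH:8][cH:2][cH:4]1.C1CC1[CH:1]=[CH2:9]>>O=C1O[C@@H:5]2[CH:8]=[CH:2][C@H:4]1[C@@H:1](C1CC1)[CH2:9]2`

The two reactions drawn here belong to one class: read from left to right, each is a Diels-Alder reaction of a 2-pyrone with an alkene.

Same in both: the pyrone, a six-membered ring of five carbons and one oxygen, with a carbonyl group on the ring carbon next to that oxygen. Its diene runs C4, C2, C8, C5, with C4 beside the carbonyl carbon and C5 beside the ring oxygen. The partner each time is an alkene with one substituent: C1 carries the group, and C9 is the methylene end. In the 3-thienyl member and the cyclopropyl member alike, two bonds form, C4-C1 and C5-C9, and no bond breaks. As drawn, C4-C2 and C8-C5 drop to a single bond, C2-C8 rises to a double bond, and C1-C9 drops to a single bond. The one change is the group on C1. The 3-thienyl member has a five-membered ring of four carbons and one sulfur there; the cyclopropyl member has a three-membered ring of carbons. Either way, the group sits directly on C1, an atom that gains a bond. Each product is a bridged bicyclic lactone. Its bridgeheads are C4 and C5, and three bridges run between them: the ester unit, C2-C8 and C1-C9.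

The numbers compared are electronic energies at B3LYP-D3(BJ)/def2-SVP; the zero of both barriers is the separated molecules; no lower barrier is named where the two lie within 1.0 kcal/mol; each structure is the one optimised in the gas phase, with the solvent model added by a single-point calculation.

The 3-thienyl member's barrier stands at 14.7 kcal/mol and the cyclopropyl member's at 16.4 kcal/mol in the gas phase; the gap is 1.7 kcal/mol, and the lower barrier is the 3-thienyl member's.

The 3-thienyl member comes to a barrier of 14.8 kcal/mol in a conductor-like polarizable continuum model of toluene, the cyclopropyl member to one of 16.5 kcal/mol; the 3-thienyl member's is the lower by 1.7 kcal/mol.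

With the change of medium the 3-thienyl member's barrier moves by +0.1 kcal/mol and the cyclopropyl member's by +0.1 kcal/mol: taken as the cyclopropyl member's barrier less the 3-thienyl member's, the gap is +1.7 kcal/mol before the change and after, the same to the tenth.

Over 183 counted pairs, made of 132 reactions of this class, a gap moves by 0.3 kcal/mol in the median where a barrier moves by 0.3 kcal/mol (sizes alone), and by 0.6 kcal/mol or less in eight pairs of ten; the order that is called in the gas phase, in 132 pairs, stands in the conductor-like model of toluene in 124, is turned round in none and is too close to call in 8; the count takes in this pair too.

When a further pair of the class is taken up, the gap in the gas phase stands for the gap in the conductor-like model of toluene, give or take 0.6 kcal/mol in eight cases of ten; a barrier by itself moves by 0.3 kcal/mol in the median, no further than a gap (0.3 kcal/mol); these numbers leave aside how near the continuum model comes to the truth.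

With 0.0 kcal/mol, the move of this pair's gap lies within the allowance of 0.6 kcal/mol; and the order stands: the lower barrier is the 3-thienyl member's in the gas phase and in the conductor-like model of toluene.

How often such an estimate holds was counted on some computed cases of the class; for further cases it may hold less often.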